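Notes to self: one saddle point, several barriers.

Read the groups off the drawing, `Fc1cc(F)cc([C@H:3]([CH:8]=[CH2:4])[O:9][C:6](C(Cl)(Cl)Cl)=[NH:1])c1>>Fc1cc(F)cc(/[CH:3]=[CH:8]/[CH2:4][NH:1][C:6](C(Cl)(Cl)Cl)=[O:9])c1`. C3 carries the difluorophenyl ring, a hydrogen, O9 and the vinyl carbon C8, and C4 is the methylene end of that vinyl group. O9 links C3 to C6. C6 carries the trichloromethyl group and is doubly bonded to N1, which bears one hydrogen.

Comparing the two sides: N1-C4 forms and O9-C3 breaks. C6-O9 rises to a double bond and N1-C6 drops to a single bond. C3-C8 rises to a double bond and C8-C4 drops to a single bond. N1, C6, O9, C3, C8 and C4 make up a ring of six atoms, and the optimised saddle point has them in a chair.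

As drawn, from left to right, this step is a [3,3]-sigmatropic rearrangement of an allylic imidate to an amide (the Overman type).

What is open: how high is this saddle point above the reactant? How does that height respond when the level of theory changes on fixed geometries? And what does a surrounding continuum do to it?

Convention for these notes: energies are given in electronic energy at ωB97M-V/def2-TZVP//B3LYP-D3(BJ)/def2-SVP in the gas phase, unless something else is named, and a barrier is counted from the reactant at its lowest located minimum. The climb comes out as a 33.6 kcal/mol barrier in electronic energy above the reactant at its lowest located minimum at ωB97M-V/def2-TZVP//B3LYP-D3(BJ)/def2-SVP in the gas phase.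

Now hold the structures still and swap the level. Keeping the structures of the saddle point and of the minima on both sides as B3LYP-D3(BJ)/def2-SVP gave them, the barrier in electronic energy above the reactant at its lowest located minimum in the gas phase is 26.5 kcal/mol at B3LYP-D3(BJ)/def2-SVP, 28.1 kcal/mol at B3LYP/6-31G(d), 32.5 kcal/mol at ωB97X-D/6-311+G(d,p) and 33.6 kcal/mol at ωB97M-V/def2-TZVP. Two of those entries, as shifts against the reference: going from B3LYP-D3(BJ)/def2-SVP to B3LYP/6-31G(d)//B3LYP-D3(BJ)/def2-SVP, in electronic energy in the gas phase, raises the barrier, counted from the reactant at its lowest located minimum, by 1.6 kcal/mol. On the same footing, going from B3LYP-D3(BJ)/def2-SVP to ωB97X-D/6-311+G(d,p)//B3LYP-D3(BJ)/def2-SVP, in electronic energy in the gas phase, raises the barrier, counted from the reactant at its lowest located minimum, by 6.0 kcal/mol.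

Solvent comes last, with two continuum models for each of two solvents. For the polar entry on my list, going from the gas phase to a conductor-like polarizable continuum model of acetonitrile at B3LYP-D3(BJ)/def2-SVP, in electronic energy, lowers the barrier, counted from the reactant at its lowest located minimum, by 3.5 kcal/mol, and going from the gas phase to the SMD (solvation model based on density) continuum model of acetonitrile at B3LYP-D3(BJ)/def2-SVP, in electronic energy, lowers the barrier, counted from the reactant at its lowest located minimum, by 3.6 kcal/mol. Then the second solvent: going from the gas phase to a conductor-like polarizable continuum model of toluene at B3LYP-D3(BJ)/def2-SVP, in electronic energy, lowers the barrier, counted from the reactant at its lowest located minimum, by 1.9 kcal/mol, and going from the gas phase to the SMD (solvation model based on density) continuum model of toluene at B3LYP-D3(BJ)/def2-SVP, in electronic energy, lowers the barrier, counted from the reactant at its lowest located minimum, by 1.6 kcal/mol.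

Where does the step lead, then? On the far side stands the amide with its new N1-C4 bond.

The step shows a reaction energy in electronic energy between the minima at the two ends of the path at ωB97M-V/def2-TZVP//B3LYP-D3(BJ)/def2-SVP in the gas phase that comes to -19.2 kcal/mol.

It also shows a reaction energy in electronic energy between the minima at the two ends of the path at B3LYP-D3(BJ)/def2-SVP in the gas phase that comes to -23.5 kcal/mol.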